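I start with the drawing. The cyclopropyl member is `C/[CH:8]=[N+:3](/C)[O-:6].C1CC1[C:9]#[CH:2]>>C[C@H:8]1[N:3](C)[O:6][C:9](C2CC2)=[CH:2]1`. The methoxy member swaps one partner for `CO[C:9]#[CH:2]`. The other partner, `C/[CH:8]=[N+:3](/C)[O-:6]`, stays the same in both. I read it atom by atom. C8 carries a methyl group and a hydrogen. N3 carries a methyl group and O6, and it bears the formal plus charge. O6 bears the formal minus charge. Now the triple bond. C2 carries a hydrogen. C9 carries the group I am changing. In one member a ring carbon of the cyclopropyl group is bonded to C9. In the other the oxygen of the methoxy group is bonded to C9. That is the whole difference.

Two bonds must form: C8-C2 and O6-C9. The product `C[C@@H:8]1[CH:2]=[C:9](C2CC2)[O:6][N:3]1C` has a five-membered ring. The change sits directly on C9, an atom that takes a new bond. It sits one atom away from C2, the end of the other new bond.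

I have three questions. How high is each barrier? How long is O6-C9 at each transition state, with the changed group on C9? What happens at C8-C2, one atom away?

One convention before any number: energies are given in electronic energy at ωB97M-V/def2-TZVP//B3LYP-D3(BJ)/def2-SVP in the gas phase and a barrier is counted from the separated molecules, unless something else is named. The barrier question comes next. In the calculation, going from the methoxy member to the cyclopropyl member raises the barrier in electronic energy above the separated molecules at ωB97M-V/def2-TZVP//B3LYP-D3(BJ)/def2-SVP in the gas phase by 1.9 kcal/mol, from 12.7 kcal/mol to 14.6 kcal/mol.

Now I look at each transition state. One more convention, for the charges: the charges are IAO charges and the bond orders are of Wiberg's kind, in the IAO basis, at B3LYP-D3(BJ)/def2-SVP. Position on the path comes next. The transition state is early in both members.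

I begin at the changed atom. The bond there is O6-C9. O6-C9 at the transition state of the methoxy member, 2.26 Å, is longer than that bond at the transition state of the cyclopropyl member, 2.18 Å. I commit to that and move one atom along, to C8-C2. The two members are about the same in the C8-C2 distance and the charge on C8, all at the transition state. I take that as it stands.

Now the charges, atom by atom, at the ends of the new bonds. C9 carries the changed group directly. The charge on C9 at the transition state of the methoxy member, 0.18 e, is more positive than that at the transition state of the cyclopropyl member, 0.02 e. C2 is its neighbour across the triple bond. The charge on C2 at the transition state of the methoxy member, -0.37 e, is more negative than that at the transition state of the cyclopropyl member, -0.30 e. O6 is the atom that meets C9. The charge on O6 at the transition state of the methoxy member, -0.49 e, is more negative than that at the transition state of the cyclopropyl member, -0.45 e.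

That leaves the end of the step, the five-membered ring in each product. Computed for the two products, the reaction energy in electronic energy between the separate, relaxed molecules of the two sides at ωB97M-V/def2-TZVP//B3LYP-D3(BJ)/def2-SVP in the gas phase for the cyclopropyl member, -49.7 kcal/mol, is higher than that for the methoxy member, -60.3 kcal/mol. I also want the barriers from the geometry calculation. There, the barrier in electronic energy above the separated molecules at B3LYP-D3(BJ)/def2-SVP in the gas phase for the cyclopropyl member, 9.7 kcal/mol, is higher than that for the methoxy member, 7.1 kcal/mol.

Does the barrier go along with the O6-C9 distance at the transition state in this pair?

In this pair the lower barrier in electronic energy above the separated molecules at ωB97M-V/def2-TZVP//B3LYP-D3(BJ)/def2-SVP in the gas phase goes with the longer O6-C9 distance at the transition state.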